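In `[CH3:9][OH:6].CC(C)C[N:1]=[C:5](C)C>>[CH2:9]=[O:6].CC(C)C[NH:1][CH:5](C)C`, you have to make H9-C5 and H6-N1, and you have to break H9-C9 and O6-H6. As drawn, from left to right, this step is an uncatalysed transfer of two hydrogens from an alcohol to an imine.

What is the alcohol? It is methanol, `[CH3:9][OH:6]`. Its one carbon, C9, carries three hydrogens and is joined to O6 by a single bond, and O6 carries H6. Of the three hydrogens on C9, H9 is the one that changes partner; the other two stay where they are throughout the step.

And the imine? It is `C[C:5](C)=[N:1]CC(C)C`, with a double bond between N1 and C5. Look at what sits on each end of that bond. C5 carries two methyl groups. N1 carries an isobutyl group, attached through its methylene carbon. Neither atom has a hydrogen of its own.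

Where does each hydrogen go? H9 passes from carbon to carbon, from C9 to C5. H6 passes from oxygen to nitrogen, from O6 to N1. Each of the two hydrogens therefore lands on one end of the imine's double bond, and both come from neighbouring atoms of methanol. Every bond that is made or broken here has a hydrogen at one end. Two bonds between heavy atoms change their order instead: C9-O6 rises to a double bond, and C5-N1 drops to a single bond. The isobutyl group and the two methyl groups appear nowhere in this list of changes.

What do you have at the end? Two molecules again. One is formaldehyde, `[CH2:9]=[O:6]`, where C9 bears two hydrogens and a double bond to O6. The other is the amine `CC(C)C[NH:1][CH:5](C)C`, where C5 now bears the former H9 and N1 now bears the former H6.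

The geometries come from B3LYP-D3(BJ)/def2-SVP; the barriers, electronic energies in the gas phase, count from the separated molecules. The barrier of this step: 28.9 kcal/mol at M06-2X/def2-TZVP; 28.6 kcal/mol at ωB97M-V/def2-TZVP; the move, -0.3 kcal/mol. For that change the class's median is -0.2 kcal/mol over 62 steps computed alike; eight of ten lie between -0.7 kcal/mol and +0.1 kcal/mol; this step lies inside that span. A small median move, -0.2 kcal/mol: what counts on a next step of this class computed alike is the allowance, 0.5 kcal/mol around the barrier at M06-2X/def2-TZVP with the median added: it held in eight of ten or more of these steps. For this step too the sum came within the allowance: 28.7 kcal/mol, 0.1 kcal/mol from its barrier at ωB97M-V/def2-TZVP; taken as it is, the barrier at M06-2X/def2-TZVP misses that at ωB97M-V/def2-TZVP by 0.3 kcal/mol; this step is one of the 62 steps counted.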